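The forecaster had the drawn structures, the list of bonds that change, the method and the medium. It had no energy, no distance and no bond order from the calculation.

What do the structures show? The reactant `C[N:9]=[C:5]=[CH:8][CH:7]=[CH2:6]` is an open chain. A methyl group sits on N9, N9 is doubly bonded to C5, C5 is doubly bonded to C8, and C8 carries the vinyl end made of C7 and C6. The product `C[N+:9]1=[C-:5][CH:8]=[CH:7][CH2:6]1` is a ring of five atoms with a formal positive charge on N9 and a formal negative charge on C5. The new bond is C6-N9, and no bond breaks. In the drawing, C8-C5 drops to a single bond, C8-C7 rises to a double bond, and C7-C6 drops to a single bond.

How did the forecaster picture the closure? The forecaster reasoned that the lone pair on nitrogen attacks the terminal methylene carbon. It mistakenly thought that this pair would already point toward its target within the plane of the chain, whereas in a ketenimine the pair lies in a plane at right angles to that one. On that premise the closure should need no twisting of the chain ends, so the climb was expected to be an easy one, though in fact the ends probably do have to twist. The forecaster thought the methyl group would help the nitrogen slightly as a nucleophile. Against this, the forecaster reasoned that the lost conjugation of the cumulated unit and the separation of charge would cost something. The negative charge was mistakenly thought to be spread over the neighbouring carbons, so that the separation should cost less than the drawing suggests; in fact that formal charge stands for a carbene lone pair on C5, in the ring plane and outside the π system. For the new bond, the forecaster pictured a saddle-point distance roughly midway between the open contact and the finished single bond. The transition state was expected to be central for that reason.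

How high is the climb? For all energies, the level is ωB97M-V/def2-TZVP//B3LYP-D3(BJ)/def2-SVP in the gas phase and the energies are given in electronic energy, unless something else is named; a barrier is counted from the minimum at the reactant end of the path. The closure of the ring comes with a barrier of 43.8 kcal/mol in electronic energy above the minimum at the reactant end of the path at ωB97M-V/def2-TZVP//B3LYP-D3(BJ)/def2-SVP in the gas phase. Set against this number, the blind forecast of 21.0 kcal/mol for the barrier in electronic energy above the minimum at the reactant end of the path at ωB97M-V/def2-TZVP//B3LYP-D3(BJ)/def2-SVP in the gas phase was 22.8 kcal/mol too low. The ring itself lies at a reaction energy in electronic energy between the minima at the two ends of the path at ωB97M-V/def2-TZVP//B3LYP-D3(BJ)/def2-SVP in the gas phase that comes to 7.2 kcal/mol.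

How long is the new bond at the top? The optimised saddle point, where the reacting atoms form a ring of five, has a C6-N9 distance of 2.12 Å at the transition state, and the path ends at a C6-N9 distance of 1.47 Å at the product end of the path. The blind forecast of 2.05 Å for C6-N9 at the transition state was 0.07 Å too short, which counts as a hit.

How far have the bonds come? Here the bond orders are of Wiberg's kind, in the IAO basis and the charges are IAO charges, at B3LYP-D3(BJ)/def2-SVP. The calculation finds a bond order of 0.41 for C6-N9 at the transition state, and C6-N9 stands at 40% of its change in bond order. Along the carbon chain stand a bond order of 1.34 for C8-C5, a bond order of 1.53 for C8-C7 and a bond order of 1.36 for C7-C6. Between nitrogen and its ring neighbour there is a bond order of 1.93 for N9-C5. As to the course of the path, the path runs in one stage.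

Where on the path does the saddle point lie? On that question, the blind forecast that the transition state would be central holds: the transition state is central.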